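In `CC[C:4]1=[C:6](OC)[CH2:3][S:7](=O)(=O)[CH2:5]1>>CC[C:4]([C:6](OC)=[CH2:3])=[CH2:5].O=[S:7]=O`, C3-S7 and C5-S7 are the bonds that have to break, while C3-C6 and C4-C5 each gain double-bond character. The step drawn here, read from left to right, is a cheletropic loss of sulfur dioxide from a 3-sulfolene to a diene. The reactant is a five-membered ring of S7, C3, C6, C4 and C5, with the double bond drawn between C6 and C4. S7 is the ring's sulfur and bears two doubly bonded oxygen atoms, and its two ring neighbours, C3 and C5, are methylene carbons. C6 carries a methoxy group and C4 an ethyl group. C6-C4 drops to a single bond. The products are sulfur dioxide, made up of S7 and its two oxygen atoms, and an open-chain diene. In that diene, C3 and C5 are the methylene ends, C3 doubly bonded to C6 and C5 doubly bonded to C4, with the methoxy group and the ethyl group on the two inner carbons. Barriers are heights above the reactant at its lowest located minimum; the level is B3LYP-D3(BJ)/def2-SVP throughout, and the kind of energy is electronic; nothing was optimised in a solvent model: the gas-phase geometries are kept, and the energy in such a model is computed on them as they are. This step has a barrier of 16.7 kcal/mol in the gas phase and one of 17.0 kcal/mol in a conductor-like polarizable continuum model of toluene: a change of +0.3 kcal/mol. In the class as counted, 494 steps, the barrier shifts by a median of +0.7 kcal/mol, in eight of ten steps by +0.1 kcal/mol to +1.2 kcal/mol; this step, itself counted, lies within that span. Turning to a further step of this class, to get the barrier in the conductor-like model of toluene, add 0.7 kcal/mol to the one in the gas phase, the margin being 0.6 kcal/mol, the farthest that the span runs from its median; the margin tells how well the one medium's barrier can stand in for the other's, nothing on the continuum model's accuracy; with 0.6 kcal/mol of margin on 0.7 kcal/mol, eight cases of ten share the sign of the shift, while its size runs from +0.1 kcal/mol to +1.2 kcal/mol. With this step's own numbers the rule reads 16.7 kcal/mol plus 0.7 kcal/mol, or 17.4 kcal/mol; the barrier computed in the conductor-like model of toluene is 17.0 kcal/mol; the gap, 0.4 kcal/mol, lies inside the margin; the barrier in the gas phase, left as it is, lies 0.3 kcal/mol from the value computed in the conductor-like model of toluene: nearer than the rule's estimate. B3LYP-D3(BJ)/def2-SVP puts this step's gas-phase barrier too low: on the same geometries ωB97M-V/def2-TZVP gives 31.0 kcal/mol.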